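In the reaction `O=[c:4]1[o:9][c:6](-c2ccc(-c3ccoc3)cc2)[n:2][s:3]1>>O=[C:4]=[O:9].c1cc(-c2ccc([C:6]#[N+:2][S-:3])cc2)co1`, the groups at the reacting atoms can be read from the drawing: C6 carries an aryl group and C4 an exocyclic carbonyl oxygen, while N2 and S3 bear only their ring bonds. As drawn, from left to right, this step is a loss of carbon dioxide from a 1,3,4-oxathiazol-2-one to a nitrile sulfide. The reactant `O=[c:4]1[o:9][c:6](-c2ccc(-c3ccoc3)cc2)[n:2][s:3]1` is built around a five-membered ring of C4, O9, C6, N2 and S3. Within that ring, C4 stands between O9 and S3, so the carbonyl carbon is bonded to two ring heteroatoms, and C6 stands between O9 and N2. The aryl group on C6 is a benzene ring substituted at its para position by a furan ring, which is joined through a furan carbon that does not neighbour the furan oxygen. Neither outer ring carries a further substituent, and neither holds a labelled atom. Two bonds break, C6-O9 and S3-C4, and these two cuts divide the ring into a two-atom fragment, C4 and O9, and a three-atom fragment, C6, N2 and S3. In the two-atom fragment, C4-O9 rises to a double bond, and C4 now bears two double bonds to oxygen in `O=C=O`. The other product, `[S-:3][N+:2]#[C:6]c1ccc(-c2ccoc2)cc1`, is an open chain with a triple bond C6-N2, a formal positive charge on N2 and a formal negative charge on the terminal S3. The nitrogen-sulfur bond stands in both reactant and product, and C6 keeps its aryl group.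
Barriers from the reactant at its lowest located minimum, in electronic energy, in the gas phase, on geometries optimised at B3LYP-D3(BJ)/def2-SVP. This step's barrier reads 33.7 kcal/mol at B3LYP/def2-SVP and 33.6 kcal/mol at B3LYP-D3(BJ)/def2-SVP, a move by -0.1 kcal/mol. In its class, 97 steps computed alike, the same change comes to -0.2 kcal/mol in the median and to between -0.4 kcal/mol and -0.1 kcal/mol in eight of ten: this step lies at the upper edge of that span. The class's median move, -0.2 kcal/mol, is small: what counts on a next step of this class computed alike is the allowance: the barrier at B3LYP/def2-SVP with the median added came within 0.2 kcal/mol of the barrier at B3LYP-D3(BJ)/def2-SVP in eight of ten or more of these steps. On this step itself 33.7 kcal/mol with the median added gives 33.5 kcal/mol, 0.1 kcal/mol from the 33.6 kcal/mol at B3LYP-D3(BJ)/def2-SVP: within that allowance. On the same geometries the more reliable ωB97M-V/def2-TZVP gives this step a barrier of 41.2 kcal/mol.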